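`CC(C)C[S@@:5]([S:4][CH3:9])=[O:7]`

A ring of five atoms, H9, C9, S4, S5 and O7, carries the bond changes of this step, drawn as `CC(C)C[S@@:5]([S:4][CH3:9])=[O:7]>>[CH2:9]=[S:4].CC(C)C[S:5][OH:7]`. As drawn, from left to right, this step is a syn elimination of a thiosulfinate over five centres, giving a thiocarbonyl compound and a sulfenic acid. The reactant is a thiosulfinate built on a chain of two sulfur atoms: S4 bears the methyl carbon C9, and S5 bears the oxygen O7. An isobutyl group also stands on S5, which is drawn as a stereocentre. H9 is one of the three hydrogens of the methyl group on C9. On the product side stand two separate molecules. Thioformaldehyde contains C9 and S4 and carries two hydrogens on C9. Isobutyl sulfenic acid contains S5, O7 and H9, with the isobutyl group on S5 and the stereocentre gone. H9-O7 forms as the new bond of the step. H9-C9 breaks, and S4-S5 breaks. C9-S4 rises to a double bond, and S5-O7 drops to a single bond. The level is B3LYP-D3(BJ)/def2-SVP in the gas phase, for geometries and harmonic frequencies too; in this class one molecule becomes two; a reaction energy here is the product side's energy less the reactant side's, taken between the separate, relaxed molecules of the two sides. This step's reaction energy is 21.5 kcal/mol in electronic energy and 18.9 kcal/mol with zero-point energy: a correction of -2.6 kcal/mol. Zero-point energy is what vibrations hold even at absolute zero; one molecule ends as two, so some vibrations have turned into free motion, and the product side holds less zero-point energy. Class aside, over 8,144 computed steps in which one molecule becomes two, none larger than 24 non-hydrogen atoms, the middle one of the corrections is -3.8 kcal/mol; four in five stay between -5.0 kcal/mol and -2.4 kcal/mol; so a step of no known class is estimated by its electronic reaction energy less 3.8 kcal/mol, with 1.4 kcal/mol as the margin. Among 83 counted steps of this class the median correction is -2.5 kcal/mol; -2.8 kcal/mol to -2.0 kcal/mol holds four in five; this step's own correction lies inside that range. For a further step of the class: take 2.5 kcal/mol off its electronic reaction energy to obtain the one with zero-point energy; margin 0.5 kcal/mol (how far that range reaches from its median); such a margin covers the correction alone and says nothing of how accurate either reaction energy is. On this step the coarser rule gives 17.7 kcal/mol against 18.9 kcal/mol computed: 1.2 kcal/mol apart, inside the coarser rule's margin of 1.4 kcal/mol. The class's rule, worked likewise: 21.5 kcal/mol less 2.5 kcal/mol gives 19.0 kcal/mol, 0.1 kcal/mol from the computed 18.9 kcal/mol, inside the class's margin of 0.5 kcal/mol; on this step the class's rule is the closer of the two.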